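`COC/[CH:4]=[S+:1]/[O-:5].C[C:3]#[C:6]c1ccoc1`

Start with what sits on the reacting atoms. C4 carries one hydrogen and a methoxymethyl group, attached through its methylene carbon, and it is double-bonded to S1. S1 holds the formal positive charge and carries O5, which holds the formal negative charge; the sulfur bears no other group. As drawn, the methoxymethyl group stands trans to O5 across that double bond. This molecule is `COC/[CH:4]=[S+:1]/[O-:5]`, a three-atom unit of C4, S1 and O5 with one carbon substituent at its carbon end.

The second molecule is `C[C:3]#[C:6]c1ccoc1`. Its triple bond joins C3 and C6, and neither of these carbons has a hydrogen. C3 carries a methyl group. C6 carries a furan ring, attached through a ring carbon that is one atom removed from the ring oxygen.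

The two ends of the three-atom unit go onto the two ends of the triple bond. C4-C3 forms and O5-C6 forms in the same step, and the reacting atoms make a ring of five atoms at the transition state. In that step, C4-S1 drops to a single bond and C3-C6 drops to a double bond. O5 stays attached to S1.

The product is `COC[C@H:4]1[S:1][O:5][C:6](c2ccoc2)=[C:3]1C`. It has one new ring of five atoms, running C4, S1, O5, C6, C3, and it carries no formal charges. Sulfur and oxygen sit side by side in this ring. The methoxymethyl group stays on C4, which keeps its hydrogen, is bonded to S1 and C3, and is a stereocentre as drawn. The methyl group stays on C3. The furan ring stays on C6, the ring carbon that also bears O5, and the ring double bond runs between C3 and C6.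

For this reaction's class there is a card, counted over 39 reactions that we computed ourselves; as drawn, each is a 1,3-dipolar cycloaddition of a sulfine (a thiocarbonyl oxide) to an alkyne, and each has a path that joins its two ends; all of them pair a thiocarbonyl S-oxide with an internal alkyne, and vary in the group trans to the oxygen on the thiocarbonyl S-oxide's hydrogen-bearing carbon and in the group on the triple bond across from the methyl group. The level is ωB97M-V/def2-TZVP//B3LYP-D3(BJ)/def2-SVP in the gas phase, the energies are electronic, and a barrier counts from the separated molecules. The card's barriers have a median of 21.2 kcal/mol; eight of ten lie between 17.9 kcal/mol and 24.1 kcal/mol. As an estimate for a member left out, the median of the others has a mean absolute error of 2.0 kcal/mol; for 49% of the members it lies within two kcal/mol. This reaction's own estimate, made without it, is 21.2 kcal/mol. The barrier from the calculation itself is 23.3 kcal/mol. This barrier lies inside the span in which eight of ten of the card's barriers lie. At 2.1 kcal/mol too low, the estimate's miss is about as large as the card's mean error of 2.0 kcal/mol. At the saddle point, C4-C3 measures 2.16 Å to 2.31 Å in eight of ten of the card's reactions, 2.28 Å by the card's estimate and 2.15 Å in the calculation; O5-C6 measures 2.09 Å to 2.28 Å in eight of ten of the card's reactions, 2.20 Å by the card's estimate and 2.32 Å in the calculation. Judged by how far the bond changes have come, the transition state is early.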